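`C[C@@:2]12CC[C@@H:7]([CH:6]=[N:8]1)[N:9]=[N:1]2>>C[C:2]1=[N:8][CH:6]=[CH:7]CC1.[N:9]#[N:1]`

`CCS[C@H]1C[C@@H:7]2[CH:6]=[N:8][C@@:2]1(C)[N:1]=[N:9]2>>CCS[C@H]1C[CH:7]=[CH:6][N:8]=[C:2]1C.[N:9]#[N:1]`

The two reactions shown share their class: either one, taken from left to right as drawn, is a retro-Diels-Alder loss of dinitrogen from the bridged adduct of an azine and an alkene or allene.

A single change separates the two structures: one hydrogen on a ring carbon of the hydrogen member is an ethylthio group in the ethylthio member. The left-hand side of each reaction is one bridged bicyclic molecule. Its bridgehead atoms C2 and C7 are linked by three bridges: N1 with N9, N8 with C6, and a two-carbon chain. The right-hand side of each is two molecules: dinitrogen, made of N1 and N9, and a ring. That ring is six-membered and holds one nitrogen atom. In both members, C2-N1 and N9-C7 break. C2-N8 rises to a double bond, C7-C6 rises to a double bond, and C6-N8 drops to a single bond. N1-N9, a double bond on the left-hand side, is a triple bond on the right-hand side. The ethylthio group stands, through its sulfur, on the chain carbon joined to C2. In the hydrogen member that carbon carries two hydrogens. It is next to C2, so the group stands on no atom whose bonds change. On the right-hand side the group is on the same carbon, still joined to C2, which is now the carbon of the C2-N8 double bond.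

For both members the reaction energy is taken between the separate, relaxed molecules of the two sides, right-hand side less left-hand side; the reaction energies compared are electronic ones, for the gas phase; a difference of 1.0 kcal/mol or less is too close to call; above that, the lower reaction energy is the more negative or less positive one; the same structures, those optimised at B3LYP-D3(BJ)/def2-SVP, are used at both levels.

At M06-2X/def2-TZVP, -36.3 kcal/mol is computed as the reaction energy of the hydrogen member, -38.0 kcal/mol as that of the ethylthio member; the difference comes to 1.7 kcal/mol, and the lower value belongs to the ethylthio member.

The hydrogen member has a reaction energy of -34.3 kcal/mol at ωB97M-V/def2-TZVP, the ethylthio member one of -35.7 kcal/mol; the two differ by 1.4 kcal/mol, with the ethylthio member the lower.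

Run the ethylthio member's reaction forwards and the hydrogen member's backwards, on paper: the energy of that exchange is the ethylthio member's reaction energy less the hydrogen member's.

The shifts from M06-2X/def2-TZVP to ωB97M-V/def2-TZVP are +2.0 kcal/mol (the hydrogen member) and +2.3 kcal/mol (the ethylthio member); the difference reads -1.7 kcal/mol at M06-2X/def2-TZVP and -1.4 kcal/mol at ωB97M-V/def2-TZVP and so changes by 0.3 kcal/mol.

From 385 reactions of this class 416 pairs were formed and counted: the median sizes are 2.0 kcal/mol for the shift of a reaction energy and 0.2 kcal/mol for the change of a difference; in eight pairs out of ten the change stays at 0.3 kcal/mol or less; a lower member can be named at M06-2X/def2-TZVP in 201 pairs: at ωB97M-V/def2-TZVP the same member is lower in 183, the other in none, and the call is too close in 18; this pair is one of the pairs counted for the class.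

For one more pair from the class, the difference at ωB97M-V/def2-TZVP can be put equal to the one at M06-2X/def2-TZVP, a rule that is off by 0.3 kcal/mol or less eight times out of ten; of the 201 ranked pairs the ranking survives in 183; one reaction energy alone shifts by 2.0 kcal/mol in the median, at least double the 0.2 kcal/mol of a difference; the accuracy of either level is not what these counts test.

This pair: a change of 0.3 kcal/mol in the difference, within the 0.3 kcal/mol that covers eight pairs in ten; and the ethylthio member keeps the lower reaction energy from M06-2X/def2-TZVP to ωB97M-V/def2-TZVP.

How often such an estimate holds was counted on some computed cases of the class; for further cases it may hold less often.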